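Question: which bonds change in this step, and what barrier does it carry? In `CO[C:2](=[O:7])[CH-:5][N+:9]#[C:4]C1CCCC1`, a cyclopentyl ring sits on C4 and a methoxy group on C2, the carbon that also holds O7 as its carbonyl oxygen; the product is `CO[c:2]1[o:7][c:4](C2CCCC2)[n:9][cH:5]1`. The step drawn here, read from left to right, is a ring closure of a C-acyl nitrile ylide to an oxazole. The open chain of the reactant runs from O7 through C2, C5 and N9 to C4. C5 bears one hydrogen and the formal negative charge. N9 bears the formal positive charge and is joined to C4 by a triple bond. O7 and C4 stand at the two ends of this chain, and C4-O7 forms between them. The product holds a new five-membered ring of O7, C2, C5, N9 and C4. C2-O7 drops to a single bond, and C5-C2 rises to a double bond. C4-N9, a triple bond in the reactant, is a double bond in the product, which carries no formal charge. C4 now bears the cyclopentyl ring beside O7 and N9, and C2 bears the methoxy group beside O7 and C5. Counted from the reactant at its lowest located minimum: electronic energies, gas phase, geometries from B3LYP-D3(BJ)/def2-SVP throughout. 9.2 kcal/mol at M06-2X/def2-TZVP, 6.1 kcal/mol at ωB97M-V/def2-TZVP: this step's barrier moves by -3.1 kcal/mol between the two. In its class 53 steps are computed alike, median move -1.9 kcal/mol; eight of ten are found in the span from -3.2 kcal/mol to -1.3 kcal/mol: this step lies inside that span. The class's median added to the barrier at M06-2X/def2-TZVP estimates the barrier at ωB97M-V/def2-TZVP for a next step computed alike, 1.3 kcal/mol being the allowance: in eight of ten cases or more a counted step stayed within the allowance. Left as they are, this step's two barriers are 3.1 kcal/mol apart; the sum with the median, 7.3 kcal/mol, is 1.2 kcal/mol off, within the allowance. The 53 steps counted include this step.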